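The step as drawn: `c1cc[n:1]c2[nH]c(n(c12)-c1ccc2c(c1)N(C(C)(C)NC2=O)CC)=O.C([CH2:9][Br:8])=C>>[nH]1c2[n+:1](cccc2n(-c2ccc3C(=O)NC(C)(N(CC)c3c2)C)c1=O)[CH2:9]C=C.[Br-:8]`. N1 is a ring nitrogen of the six-membered ring of the substrate, and it carries no hydrogen. One of its neighbours is a ring carbon bearing hydrogen. The other is a fusion carbon shared with the five-membered ring, and that carbon is bonded to the ring nitrogen-hydrogen group next to the carbonyl. C9 is the methylene carbon of the allyl bromide, with Br8 on it and the vinyl group next to it.

What happens here is a halide displacement at carbon by a pyridine-type ring nitrogen. N1-C9 forms and C9-Br8 breaks. In the product N1 carries a formal positive charge and bromide stands as a separate ion.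

I want one figure for the barrier of this step, so what do I write down? How high is it, in which kind of energy, and counted from which zero?

Barriers start from the separate molecules, as gas-phase electronic energy, where nothing else is named. The origin of both geometries and energies is OrbMol v2 (a neural network potential). On that footing the saddle point shows a barrier of 29.8 kcal/mol above the isolated molecules, in electronic energy. The path was traced from a single starting conformer.

Next comes the kind of energy. The treatment of low modes after Grimme gives each vibration an entropy between that of a harmonic oscillator and that of a free rotor, closer to the rotor the softer the vibration, while zero-point energy and enthalpy stay harmonic. The same saddle point then carries a barrier of 43.4 kcal/mol above the isolated molecules, in free energy (low modes after Grimme, at 298 K and 1 atm). In free energy, the barrier counted from the isolated molecules stands 13.6 kcal/mol higher than in electronic energy.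

Where does the zero lie? Two partners offer two choices: the molecules apart, or the pair lying side by side at the reactant side of the step. On the second choice the saddle point shows a barrier of 34.6 kcal/mol above the partners' complex, in electronic energy. From the two partners' complex the electronic barrier is 4.8 kcal/mol higher than from the separated molecules. The free-energy figure on that same zero is a barrier of 36.0 kcal/mol above the complex of the two partners, in free energy. The potential stands in for ωB97M-V/def2-TZVPD.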